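`C[C@H](c1cc(F)ccc1F)N(C)c1ccn2nc[c:6]([NH:2][C:3]([N:4]3[CH2:1][C@H](CO)CC[CH2:5]3)=[O:7])c2n1`

The part that moves is C3-N4, the bond joining the urea carbon to the piperidine nitrogen. Here is the whole molecule: `C[C@H](c1cc(F)ccc1F)N(C)c1ccn2nc[c:6]([NH:2][C:3]([N:4]3[CH2:1][C@H](CO)CC[CH2:5]3)=[O:7])c2n1`

The step is a turn around the carbon-nitrogen bond in a urea. Reading outward from C3, O7 is the carbonyl oxygen and N2 is the other urea nitrogen, which hangs on C6 of a fused pyrazolopyrimidine. That bicycle carries, at its far end, a methylamino nitrogen bearing a difluorophenyl-substituted ethyl group. N4 sits in the piperidine ring, flanked by the ring methylenes C1 and C5. The ring is lopsided: the carbon next to C1 bears a hydroxymethyl group, while C5 leads on into bare methylenes. The aryl arm and the bicycle are spectators for this motion.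

The neural network potential OrbMol v2 supplied energies and geometries.

A turn about C3-N4 carries the ring past the carbonyl and trades its flanks. Which flank faces O7 at each end? Does N4 stay flat on the way over, or does it fold? Does C3-N4 stretch at the top? Does the neighbouring N2-C3 bond respond, and does the carbonyl itself feel anything? And how tall is the climb?

Start with the ends of the path. The side of O7 is held by C1 in the first minimum and by C5 in the second minimum. Next come the torsions, read as a pair. The torsion O7-C3-N4-C5 passes from about 180° in the first minimum to 61° in the transition structure and to about 5° in the second minimum. The dihedral angle O7-C3-N4-C1 runs from about -5° through -64° at the saddle to about -160°. At the transition state C1 and C5 straddle the carbonyl plane and lean toward O7.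

Now N4 itself. The sum of the three bond angles at N4 moves from 360° through about 335° in the transition structure to 358°. C3-N4 is 1.44 Å at the transition state, against 1.37 Å in the first minimum and 1.37 Å in the second minimum. C3-O7 stays at 1.22 Å throughout.

Then the neighbour on the far side of the carbonyl. C3-N2 passes from 1.38 Å in the first minimum to 1.35 Å in the transition structure and to 1.39 Å in the second minimum. At the transition state the twist about N2-C3 (zero when flat) comes to about 0°; it is about 15° in the first minimum and about 10° in the second minimum.

OrbMol v2 approximates ωB97M-V in def2-TZVPD.

Now the energies.

Barriers start from the starting form, as gas-phase electronic energy.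

The forward climb costs a 10.3 kcal/mol barrier.

The path began from a single starting conformer.

Back to the ends of the path. The second minimum sits 2.1 kcal/mol above the first. From that end the ring faces a barrier of 8.2 kcal/mol for the way back. That closes the path as traced here.

Just one of the two paths over the top was calculated.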